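Take `CC(C)(C)[NH2+:5][BH3-:7].[CH2:6]=[O:1]>>CC(C)(C)[NH:5][BH2:7].[CH3:6][OH:1]`. H5-O1 and H7-C6 have to form, and H5-N5 and B7-H7 have to break. Read as a drawing, N5 hands its hydrogen H5 to oxygen O1, boron B7 hands its hydrogen H7 to carbon C6, and C6-O1 drops to a single bond. The partner `C=O` ends up as `CO`, and the boron-nitrogen compound `[BH3-:7][NH2+:5]C(C)(C)C` ends up as `[BH2:7][NH:5]C(C)(C)C`, with one hydrogen left on N5 and two on B7. The same atoms do the same job in all five members, and the same small partner comes in each time.

What changes is the group on N5, and it stands one bond from a reacting atom. The tert-butyl group is joined through a carbon that carries three methyl groups. In `[BH3-:7][NH2+:5]COC` the methoxymethyl group reaches N5 through a methylene carbon with an oxygen on it, and in `[BH3-:7][NH2+:5]C[Si](C)(C)C` the (trimethylsilyl)methyl group does so through a methylene carbon with a silicon on it. Those three put a saturated carbon on N5. The other two put a six-membered benzene ring there: `[BH3-:7][NH2+:5]c1ccc(C)cc1` has the 4-methylphenyl group and `[BH3-:7][NH2+:5]c1ccc(OC)cc1` the 4-methoxyphenyl group, each with its extra group on the ring carbon across from the one bonded to N5.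

Three things are open. How high is the barrier for each member? What else shifts from member to member along with it? And how far have the four bonds come at the top of the climb?

Before any energy comes in, the terms: the level is ωB97M-V/def2-TZVP//B3LYP-D3(BJ)/def2-SVP in the gas phase and the energies are given in electronic energy, unless something else is named; a barrier is counted from the complex of the two partners. The calculation ranks the five in rising order of the barrier in electronic energy above the complex of the two partners at ωB97M-V/def2-TZVP//B3LYP-D3(BJ)/def2-SVP in the gas phase: the tert-butyl member, 9.9 kcal/mol; the 4-methoxyphenyl member, 11.1 kcal/mol, and the 4-methylphenyl member, 11.3 kcal/mol, and the (trimethylsilyl)methyl member, 11.6 kcal/mol, and the methoxymethyl member, 11.7 kcal/mol, about the same. The five values span a range of 1.8 kcal/mol between the lowest and the highest value of the barrier in electronic energy above the complex of the two partners at ωB97M-V/def2-TZVP//B3LYP-D3(BJ)/def2-SVP in the gas phase in the series.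

Now the other end of the path. Does the reaction energy shift along with the barrier from one member to the next? With the tert-butyl group on N5, the step comes out with a reaction energy of -22.1 kcal/mol in electronic energy between the minima at the two ends of the path at ωB97M-V/def2-TZVP//B3LYP-D3(BJ)/def2-SVP in the gas phase for the tert-butyl member. The methoxymethyl group on N5 gives a reaction energy of -22.5 kcal/mol in electronic energy between the minima at the two ends of the path at ωB97M-V/def2-TZVP//B3LYP-D3(BJ)/def2-SVP in the gas phase for the methoxymethyl member. For the (trimethylsilyl)methyl group the calculation arrives at a reaction energy of -23.3 kcal/mol in electronic energy between the minima at the two ends of the path at ωB97M-V/def2-TZVP//B3LYP-D3(BJ)/def2-SVP in the gas phase for the (trimethylsilyl)methyl member. Moving to a ring on N5, the 4-methylphenyl group brings a reaction energy of -24.4 kcal/mol in electronic energy between the minima at the two ends of the path at ωB97M-V/def2-TZVP//B3LYP-D3(BJ)/def2-SVP in the gas phase for the 4-methylphenyl member. Finally the 4-methoxyphenyl group comes in with a reaction energy of -24.3 kcal/mol in electronic energy between the minima at the two ends of the path at ωB97M-V/def2-TZVP//B3LYP-D3(BJ)/def2-SVP in the gas phase for the 4-methoxyphenyl member.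

Next come the bonds themselves. Bond orders are Wiberg bond orders in the IAO basis, at B3LYP-D3(BJ)/def2-SVP. On where the top of the climb stands along the path, the transition state is early in all five members.

How far have the four bonds come as a group? On average the four forming and breaking bonds stand at 37% of their change in bond order at the transition state of the tert-butyl member, and on average the four forming and breaking bonds stand at 36% of their change in bond order at the transition state of the methoxymethyl member. In the next member, on average the four forming and breaking bonds stand at 34% of their change in bond order at the transition state of the (trimethylsilyl)methyl member. On average the four forming and breaking bonds stand at 34% of their change in bond order at the transition state of the 4-methylphenyl member, and on average the four forming and breaking bonds stand at 34% of their change in bond order at the transition state of the 4-methoxyphenyl member.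

How evenly do the bonds change? The saturated carbon groups give a synchronicity of 0.83 at the transition state of the tert-butyl member, a synchronicity of 0.80 at the transition state of the methoxymethyl member and a synchronicity of 0.78 at the transition state of the (trimethylsilyl)methyl member. The ring groups give a synchronicity of 0.81 at the transition state of the 4-methylphenyl member and a synchronicity of 0.80 at the transition state of the 4-methoxyphenyl member.

Which hydrogen has moved further in a given member? Take the tert-butyl member and watch H7 between boron and carbon. At the transition state of the tert-butyl member, B7-H7 and H7-C6 are about equally far along. B7-H7 stands at 47% of its change in bond order at the transition state of the tert-butyl member, and H7-C6 stands at 45% of its change in bond order. Now watch H5 between N5 and O1 in that same member. At the transition state of the tert-butyl member, H5-O1 and H5-N5 are about equally far along. Setting the two hydrogens side by side, B7-H7 is further along than H5-N5 at the transition state of the tert-butyl member.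

Where does H5 stand at the saddle point, measured against N5 and O1? The optimised structure of the tert-butyl member has 1.40 Å for H5-O1 and 1.13 Å for H5-N5 at the transition state of the tert-butyl member. For the methoxymethyl group the distances are 1.40 Å for H5-O1 and 1.13 Å for H5-N5 at the transition state of the methoxymethyl member. The (trimethylsilyl)methyl member has 1.42 Å for H5-O1 and 1.11 Å for H5-N5 at the transition state of the (trimethylsilyl)methyl member. The two ring members have 1.41 Å for H5-O1 and 1.12 Å for H5-N5 at the transition state of the 4-methylphenyl member and 1.41 Å for H5-O1 and 1.12 Å for H5-N5 at the transition state of the 4-methoxyphenyl member.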